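Five atoms make up the ring in which the bonds change in `CC(=O)[CH:8]=[N+:1]=[N-:6].CCS[CH:3]=[CH2:2]>>CCS[C@@H:3]1[C@@H:8](C(C)=O)[N:1]=[N:6][CH2:2]1`. Three of them belong to the diazo ketone: C8 is the diazo carbon, N1 the central nitrogen and N6 the terminal nitrogen. The other two belong to ethyl vinyl sulfide, whose double bond joins C3 to C2. C8 carries one hydrogen and an acetyl group, bonded through its carbonyl carbon. C3 carries one hydrogen and the sulfur of the ethylthio group, and C2 is the methylene end of the alkene. The diazo unit is drawn with a positive charge on N1 and a negative charge on N6. At the transition state the acetyl group is s-trans: its oxygen lies on the side of its bond to C8 away from the double bond C8-N1. The diazo carbon bonds to the substituted alkene carbon, and C8-C3 forms. At the other end of the ring, N6-C2 forms. C8-N1 drops to a single bond, and C3-C2 drops to a single bond. The product has a new ring of five atoms and carries no formal charges; the double bond in that ring joins N1 to N6.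

For this reaction's class there is a card (a summary in numbers, counted over reactions of one class), made from 30 reactions that we computed ourselves; as drawn, each is a 1,3-dipolar cycloaddition of a diazo compound to an alkene; all of them pair a diazo compound with 1,1-dicyanoethene, N-allylmaleimide, or a monosubstituted or 1,1-disubstituted alkene; where a reaction has more than one path, the card counts the one that bonds the substituted carbon of the alkene to the carbon end of the dipole. The level is ωB97M-V/def2-TZVP//B3LYP-D3(BJ)/def2-SVP in the gas phase, the energies are electronic, and a barrier counts from the separated molecules. Eight of ten barriers of the card lie between 9.1 kcal/mol and 20.5 kcal/mol; the median is 14.1 kcal/mol. For a member left out, the estimate by the others' median lies 3.9 kcal/mol from its calculated barrier on the mean; it comes within two kcal/mol for 30% of the members. For this reaction, left out of the count, the card says 14.0 kcal/mol. Calculated, this reaction's barrier is 19.2 kcal/mol. This barrier lies inside the span in which eight of ten of the card's barriers lie. Estimate and calculation lie 5.2 kcal/mol apart, the estimate too low; on the mean the card errs by 3.9 kcal/mol, so this miss is the larger. At the saddle point, the card has C8-C3 between 2.26 Å and 2.42 Å in eight of ten reactions and estimates 2.33 Å; calculated: 2.25 Å; the card has N6-C2 between 1.92 Å and 2.17 Å in eight of ten reactions and estimates 2.09 Å; calculated: 2.12 Å.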